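Read off the drawing of `C/[N:7]=[N+:5](\C)[N-:3]c1cc(F)cc(F)c1.Br[C:1]#[CH:2]>>C[N:7]1[N:5](C)[N:3](c2cc(F)cc(F)c2)[CH:2]=[C:1]1Br`: one methyl group on N7, another on N5, a difluorophenyl ring on N3, a bromine on C1 and a hydrogen on C2. The two fluorines stand meta to the ring carbon that carries N3, so neither of them is next to a reacting atom. In the left partner the three nitrogens form an open chain. N7 is double-bonded to N5, N5 is single-bonded to N3, N5 carries the formal plus charge and N3 the formal minus. The right partner is an alkyne of two carbons, C1 and C2, triple-bonded, with bromine on one end and hydrogen on the other.

Now walk across the arrow. N7 ends up bonded to C1, the bromine carbon, and N3 ends up bonded to C2, the hydrogen carbon. So the methyl end of the chain meets the bromine end of the alkyne, and the aryl end meets the hydrogen end. Those two new bonds close a five-membered ring of N7, N5, N3, C2 and C1. Two bonds form and nothing breaks as drawn. N7-N5 drops to a single bond. C1-C2 drops to a double bond. Note for later: every group stays on its atom, so the methyls, the aryl ring, the bromine and the hydrogen all reappear where they started. The formal charges are gone from the product. It has three nitrogens in a row, each with three single bonds, and N5 stands opposite the carbon-carbon double bond.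

How high is the saddle point between these two ends?

Energies are electronic, at B3LYP-D3(BJ)/def2-SVP; the barrier is counted from the complex of the two partners; each number in a solvent rests on single points at the gas-phase geometries and is set against the gas phase; 0.5 kcal/mol or less counts as about the same. For this step the calculation comes to a barrier of 17.5 kcal/mol in the gas phase. Acetonitrile raises the barrier by 1.0 kcal/mol in the conductor-like model and lowers it by 0.1 kcal/mol in SMD: the second counts as about the same as in the gas phase. Toluene raises the barrier by 0.5 kcal/mol in the conductor-like model and lowers it by 0.6 kcal/mol in SMD: the first counts as about the same as in the gas phase. Acetonitrile and toluene leave the barrier about where the other does, 0.5 kcal/mol apart, both in the conductor-like model. The charges are IAO charges. The labelled atoms are N7, N5 and N3 of the nitrogen chain and C1 and C2 of the alkyne; at them N7-C1 and N3-C2 form, N7-N5 drops to a single bond, C1-C2 drops to a double bond, and N5-N3 is drawn single on both sides. The labelled atoms bear 0.23 e less charge, whatever its sign, at the transition state than at the reactant end of the path. Of every 100 steps computed alike whose labelled atoms bear over 0.10 e less charge, signs aside, at the transition state, acetonitrile in the conductor-like model lowers the barrier in 31, leaves it about the same in 35 and raises it in 34: this step is one of the 34 with the higher barrier; in SMD acetonitrile leaves this step's barrier about the same.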